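How high is the barrier for this turn? I go to the drawing. `[O:6](C(C)(C)C)[C:7](=[O:3])[N:5]1[CH2:4]C[C@H]([NH:1]c2ncnc3ccc(cc32)-c2cnc(nc2)N)[CH2:2]1` I find a five-membered ring with N5 in it. N5 carries the carbonyl carbon C7. C7 holds O3 and O6, and O6 holds a tertiary butyl group. C2 and C4 are the ring carbons on N5. One atom past C2, the ring carries an amine nitrogen. That nitrogen holds H1 and a quinazoline ring, and the quinazoline bears an aminopyrimidine ring. The moving part is C7-N5. The motion is a turn about the bond from carbon to nitrogen in a carbamate. I take my numbers from the calculation. A neural network potential named OrbMol v2 gave the structures and energies. First I set down the forecast, made from the drawing alone.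

The forecaster began with the C7-N5 bond, which it took to have partial double-bond character as the nitrogen lone pair fed into the carbonyl. It reasoned that O6 shared this delocalisation, which put a carbamate barrier below an amide barrier, and that the lightly hindered ring nitrogen called for a typical carbamate value. It judged that the tertiary butyl group stayed away from the ring and trimmed the barrier a little through contact with the ring methylene on its side. It placed the aminoquinazoline group one atom beyond C2, too remote to separate the two rotamers, and therefore took their energies to nearly match. It allowed that H1 might reach towards O3 or N5 at the saddle, but thought the geometry strained and the gain small. Finally, it pictured N5 pyramidalising at the saddle, its lone pair losing overlap with the carbonyl, the axis stretching and the carbonyl bond shortening.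

Now I open the calculation. The potential stands in for ωB97M-V in def2-TZVPD. I want the height first, then the shape. Gas-phase electronic energy is meant, measured from the starting form. I read a climb of 10.9 kcal/mol to the saddle point. The barrier belongs to one starting conformer. The guess for the barrier, 15.5 kcal/mol, lay 4.6 kcal/mol too high. I set the two ends side by side. The end minus the start is -0.4 kcal/mol, too little to call one the lower. C4 and C2 trade places: C4 is on the side of O3 at the start, C2 at the end. Only one of the two ways over the top was calculated. I walk the ring atoms next. The dihedral angle O3-C7-N5-C4 reads 60° at the saddle point, against about -15° at the start and about 145° at the end. The torsion angle O3-C7-N5-C2 runs from about -165° through -63° at the transition state to about 10°. At the transition state C4 and C2 straddle the carbonyl plane and lean toward O3. I check the geometry at the ring nitrogen. At the transition state the angle sum at N5 comes to about 335°; it is 354° at the start and 347° at the end. I test the bonds around C7. C7-N5 reads 1.42 Å in the transition state, against 1.36 Å at the start and 1.37 Å at the end. On the axis at the saddle point the forecaster named 1.44 Å, which is 0.02 Å too long. C7-O6 stands at 1.32 Å in the transition structure, against 1.35 Å at the start and 1.34 Å at the end. C7-O3 goes from 1.21 Å through 1.22 Å at the transition state to 1.22 Å. I look past the ring last. The contact H1···O3 stands at 2.0 Å at the saddle point, against 3.5 Å at the start and 2.5 Å at the end.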